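`C[CH2:3][OH:5].C/[N:6]=[CH:8]/c1cccnc1>>C[CH:3]=[O:5].C[NH:6][CH2:8]c1cccnc1`

`C[CH2:3][OH:5].CC(C)/[CH:8]=[N:6]/C>>C[CH:3]=[O:5].CC(C)[CH2:8][NH:6]C`

Each of the two reactions drawn here, read from left to right, is an uncatalysed transfer of two hydrogens from an alcohol to an imine.

The single change between the two structures is the group on C8 of the imine: the 3-pyridyl member has a pyridine ring there, bonded through the ring carbon one atom removed from the ring nitrogen, and the isopropyl member has an isopropyl group, bonded through its methine carbon. The rest of the drawing is common to the pair. The alcohol is ethanol, whose C3 bears a methyl group, O5, H3 and a further hydrogen, and whose O5 bears H5. In each imine, N6 carries a methyl group and is double-bonded to C8, which also bears one hydrogen that stays in place. Two bonds form, H3-C8 and H5-N6, and two break, H3-C3 and O5-H5. C3-O5 rises to a double bond and C8-N6 drops to a single bond. The varied group stands directly on a reacting atom, C8, the atom that receives H3. The products are acetaldehyde, built on C3 and O5, and a secondary amine in which N6 bears its methyl group and the former H5, and C8 is a methylene carbon between N6 and the varied group.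

Each structure is optimised at B3LYP-D3(BJ)/def2-SVP, and the harmonic frequencies are computed on it at the same level; a gap is called only where it is larger than 1.0 kcal/mol; a barrier means, for both members, the height above the separated molecules; all barriers here come from one level, B3LYP-D3(BJ)/def2-SVP, in the gas phase; the free energies are for 298.15 K, each molecule taken as an ideal gas at 1 atm; the free energy, unlike the electronic energy, counts that two separate molecules give up free motion to reach one saddle point. In electronic energy, the 3-pyridyl member has a barrier of 19.9 kcal/mol and the isopropyl member one of 18.5 kcal/mol; between the two lies a gap of 1.4 kcal/mol, the isopropyl member being the lower. The barriers in free energy are 29.9 kcal/mol for the 3-pyridyl member and 28.8 kcal/mol for the isopropyl member; between the two lies a gap of 1.1 kcal/mol, the isopropyl member being the lower. With the change of the kind of energy the 3-pyridyl member's barrier moves by +10.0 kcal/mol and the isopropyl member's by +10.3 kcal/mol; with its sign, as the isopropyl member's barrier less the 3-pyridyl member's, the gap reads -1.4 kcal/mol and then -1.1 kcal/mol: a move of 0.3 kcal/mol. Among 166 counted pairs that 154 reactions of the class form, 10.4 kcal/mol is the median size of a barrier's move and 0.5 kcal/mol that of a gap's; eight of ten gaps move by 0.9 kcal/mol or less; the order that is called in electronic energy, in 95 pairs, stands in free energy in 77, is turned round in none and is too close to call in 18; the count holds this pair too. For a further pair of this class, the gap in electronic energy carries over to free energy as it is, within 0.9 kcal/mol in eight cases of ten; a single barrier is another matter: its median move, 10.4 kcal/mol, is at least twice the gap's, 0.5 kcal/mol; how true the harmonic treatment is lies outside these numbers. With 0.3 kcal/mol, the move of this pair's gap lies within the 0.9 kcal/mol that eight of ten keep; and the order stands: the lower barrier is the isopropyl member's in electronic energy and in free energy.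

How often such an estimate holds was counted on some computed cases of the class; for further cases it may hold less often.

Outside that comparison, on the same geometries, the more reliable ωB97M-V/def2-TZVP gives electronic barriers of 30.0 kcal/mol for the 3-pyridyl member and 28.4 kcal/mol for the isopropyl member.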